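Problem as set: take the reaction `[H]/N=[C:5](/[CH:3]=[N:8]/C)[CH3:9]>>C[N:8]([CH:3]=[C:5]=N)[CH3:9]`, a single step inside one molecule. How high is the barrier, and where does the transition state stand between the two sides? On the convention wanted: energies are given in electronic energy at B3LYP-D3/TZVP in the gas phase, unless something else is named, and a barrier is counted from the reactant as the data set optimised it on its own. The saddle point and the energies, at B3LYP-D3/TZVP, come from the RGD1 data set, which assigned the saddle point to this reaction with a trained classifier and reports no path followed from it at a DFT level; ours, on the data set's geometries, are the bond orders and charges, at B3LYP-D3(BJ)/def2-SVP.

Solution, reading the structures to begin with. In the reactant `[H]/N=[C:5](/[CH:3]=[N:8]/C)[CH3:9]` the methyl carbon C9 is bonded to C5, the carbon that carries the imine nitrogen with its hydrogen. C5 is single-bonded to C3, and C3 is double-bonded to N8, which bears a methyl group of its own. In the product `C[N:8]([CH:3]=[C:5]=N)[CH3:9]` the methyl carbon C9 is bonded to N8, so N8 now carries two methyl groups. The bookkeeping is short: C9-C5 breaks and C9-N8 forms. In the drawings C5-C3 rises to a double bond and C3-N8 drops to a single bond. The reacting atoms C9, C5, C3 and N8 make a ring of four atoms at the transition state. It is a shift of a methyl group from one terminus of a three-atom unit to the other.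

What would one say without a computer? The forecaster reasoned that a saturated migrating carbon has no low-lying orbital to ease the bridging of the two termini. It reasoned that both partial bonds to the methyl carbon should be long. The forecaster judged the framework to be of limited help, and it expected the cumulene product to lie above the diimine, which should push the barrier up further. It therefore expected a barrier above typical pericyclic values. On geometry the forecaster pictured a nearly symmetric bridge. It reasoned that the new bond to nitrogen is the shorter one at rest and that the transition state should lean toward the product, so the two partial bonds should be stretched to similar lengths, with the breaking one expected to be slightly shorter than the forming one.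

Now the energies. The calculation gives a barrier in electronic energy at B3LYP-D3/TZVP in the gas phase (above the reactant as the data set optimised it on its own) that comes to 95.9 kcal/mol. On the height: the blind forecast of 62.0 kcal/mol for the barrier in electronic energy at B3LYP-D3/TZVP in the gas phase (above the reactant as the data set optimised it on its own) came out 33.9 kcal/mol too low. For the balance between the two sides the calculation gives a reaction energy of 24.3 kcal/mol in electronic energy at B3LYP-D3/TZVP in the gas phase (between the molecules of the two sides, each as the data set optimised it on its own). The way back has a reverse barrier of 71.6 kcal/mol in electronic energy at B3LYP-D3/TZVP in the gas phase (above the product as the data set optimised it on its own).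

Next, the two bonds to the methyl carbon. The saddle point shows lengths of 2.09 Å for C9-N8 and 2.37 Å for C9-C5 at the transition state. On the forming bond: the forecast of 2.12 Å for C9-N8 came out 0.03 Å too long, which counts as a hit. On the breaking bond: the forecast of 2.08 Å for C9-C5 came out 0.29 Å too short.

How far has each bond changed at the saddle point? A note on terms for my later self: by bond order is meant the Wiberg bond order in the IAO basis, by charge the IAO charge, at B3LYP-D3(BJ)/def2-SVP on the data set's geometries. The calculation gives a C9-N8 bond order of 0.45 at the transition state and a C9-C5 bond order of 0.38. As shares of the whole change: C9-N8 has made 43% of its change in bond order, and C9-C5 has made 63% of its change in bond order. Comparing the two: at the transition state, C9-N8 is less advanced than C9-C5. The backbone of the four-atom ring shows a C5-C3 bond order of 1.29 at the transition state and a C3-N8 bond order of 1.61. The methyl carbon itself appears as C9 with a charge of -0.39 e, next to C5 with a charge of 0.02 e and N8 with a charge of -0.17 e.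

That leaves the position. Over both bonds, on average the two forming and breaking bonds stand at 53% of their change in bond order, and the saddle point is central.

In short: a barrier of 95.9 kcal/mol in electronic energy at B3LYP-D3/TZVP in the gas phase (above the reactant as the data set optimised it on its own); a central transition state.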